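Start with what the drawing shows. The reactant `[H]/N=[C:2](\[CH:9]=[CH:4]/C)[NH:3]C` is an open chain built around C2. C2 carries an imine nitrogen by a double bond, the amine nitrogen N3 by a single bond, and the alkene carbon C9. N3 bears one hydrogen and one methyl group. C9 is doubly bonded to C4, and C4 holds a methyl group and a hydrogen. The product `[H]/N=[C:2]1\[CH-:9][C@H:4](C)[N@@H+:3]1C` keeps every atom and every hydrogen where it was, yet it is a ring.

The ring has four members: C2, C9, C4 and N3. It closes through N3-C4, the one new bond of the step. C9-C4 drops to a single bond in the drawing. N3 now has four substituents and a formal positive charge, and C9, left with three, has a formal negative charge. The imine nitrogen on C2 stays outside the ring, and the methyl groups on N3 and C4 end up on neighbouring ring atoms. The reacting atoms at the saddle point make up the same ring of four.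

That leaves several things open. How long is N3-C4 at the start of the stretch where the bonds change, and what does the molecule cost in energy there? Where along that stretch does the transition state sit? How high is the top?

Two conventions are needed for the answers. On energies: unless something else is named, an energy here is an electronic energy at B3LYP-D3(BJ)/def2-SVP in the gas phase, and a barrier is counted from the minimum at the reactant end of the path. On bonding: the bond orders are of Wiberg's kind, in the IAO basis.

Look at the gap between N3 and C4 at the reactant end of the stretch. The calculation finds that 2% into the stretch of the path in which the bonds change, the electronic energy at B3LYP-D3(BJ)/def2-SVP in the gas phase stands at 35.6 kcal/mol above the minimum at the reactant end of the path; N3-C4 is 2.38 Å long (bond order 0.06).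

The next thing to watch is the same pair of atoms near the middle of the stretch, again with the energy alongside. There, 48% into that stretch the energy stands at 58.7 kcal/mol; N3-C4 is 2.05 Å long (bond order 0.35).

How far along does the new bond reach the midpoint of its own change? According to the calculation, N3-C4 reaches half of its change at 56% of the stretch of the path in which the bonds change.

Where is the saddle point on the same scale? The calculation puts it so: the transition state lies at 65% of that stretch. Going by the bonds themselves, judged by how far the bond changes have come, the transition state is late.

Is there any stop on the way across? In the calculated path, the path has a single stage.

That leaves the height of the top. For this ring closure the calculation gives a 61.7 kcal/mol barrier in electronic energy above the minimum at the reactant end of the path at B3LYP-D3(BJ)/def2-SVP in the gas phase. Energies recomputed on the same geometries give a 61.9 kcal/mol barrier in electronic energy above the minimum at the reactant end of the path at ωB97M-V/def2-TZVP//B3LYP-D3(BJ)/def2-SVP in the gas phase.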